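Two molecules, `c1ccc([N-:9][N+:3]#[CH:6])cc1` and `CO/[CH:8]=[CH:5]/C`, can join in two ways, and the fork lies in which end of the one meets which end of the other. In the one, a chain of three atoms runs from N9, which carries the phenyl group, through N3 to C6, and a triple bond joins N3 to C6. In the other, a double bond joins C8, which carries the methoxy group, to C5, which carries the methyl group. Both ends of the chain, N9 and C6, must each find a carbon of that double bond, and there are exactly two ways to pair them.

The methoxy-bearing carbon at nitrogen path is drawn as `c1ccc([N-:9][N+:3]#[CH:6])cc1.CO/[CH:8]=[CH:5]/C>>CO[C@@H:8]1[N:9](c2ccccc2)[N:3]=[CH:6][C@H:5]1C`. Here C6-C5 forms and N9-C8 forms, and the product has the methoxy-bearing carbon bound directly to the nitrogen with the phenyl group. The methoxy-bearing carbon at carbon path is drawn as `c1ccc([N-:9][N+:3]#[CH:6])cc1.CO/[CH:8]=[CH:5]/C>>CO[C@@H:8]1[CH:6]=[N:3][N:9](c2ccccc2)[C@H:5]1C`. Here C6-C8 forms and N9-C5 forms, and the product has the methyl-bearing carbon on that nitrogen, while the methoxy-bearing carbon is bound to C6.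

The two drawings share a good deal. Two bonds form on each path, and each product is a ring of five atoms built from N9, N3, C6, C5 and C8, with the atoms in a different sequence. In both products the bond between C5 and C8 drops to a single bond, and a double bond joins C6 to N3. The phenyl, methoxy and methyl groups stay on the atoms that carried them at the start. What differs is the pairing alone. On each path the reacting atoms form a ring of five atoms at the transition state.

Two questions stand open. How high is the barrier on each path, and in what respects do the two transition states differ?

The energies come first. The level is ωB97M-V/def2-TZVP//B3LYP-D3(BJ)/def2-SVP in the gas phase, the energies are given in electronic energy and a barrier is counted from the separated molecules, unless something else is named. Set side by side, the barrier in electronic energy above the separated molecules at ωB97M-V/def2-TZVP//B3LYP-D3(BJ)/def2-SVP in the gas phase on the methoxy-bearing carbon at nitrogen path, 8.7 kcal/mol, and that on the methoxy-bearing carbon at carbon path, 9.6 kcal/mol, are about the same. As for the gap, the barrier in electronic energy above the separated molecules at ωB97M-V/def2-TZVP//B3LYP-D3(BJ)/def2-SVP in the gas phase of the methoxy-bearing carbon at carbon path and that of the methoxy-bearing carbon at nitrogen path lie 0.9 kcal/mol apart, which counts as about the same. On a verdict between the two, the methoxy-bearing carbon at nitrogen path and the methoxy-bearing carbon at carbon path lie too close to name a winner.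

The next questions concern the saddle points themselves. The bond orders are of Wiberg's kind, in the IAO basis and the charges are IAO charges, at B3LYP-D3(BJ)/def2-SVP. Where on each path does the saddle point stand? The transition state is early in both paths. The bonds under construction and the two ends of the chain are the next things to compare. The two paths are about the same in the mean share of their change in bond order that the two forming bonds have made, the charge on C6 and the charge on N9, all at the transition state.

A further question concerns the balance between the two forming bonds on each path. The synchronicity at the transition state of the methoxy-bearing carbon at carbon path, 0.81, is larger than that at the transition state of the methoxy-bearing carbon at nitrogen path, 0.73.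

Which charges do the two carbons of the original double bond carry at the saddle point? One path shows a charge of -0.21 e on C5 at the transition state of the methoxy-bearing carbon at nitrogen path beside a charge of 0.08 e on C8. The rival path shows a charge of -0.17 e on C5 at the transition state of the methoxy-bearing carbon at carbon path beside a charge of 0.05 e on C8.

What of the two rings themselves, set against the separate starting molecules? The reaction energy in electronic energy between the separate, relaxed molecules of the two sides at ωB97M-V/def2-TZVP//B3LYP-D3(BJ)/def2-SVP in the gas phase on the methoxy-bearing carbon at carbon path, -65.5 kcal/mol, is higher than that on the methoxy-bearing carbon at nitrogen path, -70.4 kcal/mol.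

One further comparison remains, on the same two saddle points. The barrier in electronic energy above the separated molecules at B3LYP-D3(BJ)/def2-SVP in the gas phase on the methoxy-bearing carbon at nitrogen path, 4.1 kcal/mol, is lower than that on the methoxy-bearing carbon at carbon path, 5.5 kcal/mol.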